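Student: the chlorodiene and the cyanoalkyne can join in two orientations; which bonds does each one make, and how high is each barrier?

Start with what the drawings show. The diene is `Cl/[CH:4]=[CH:9]\[CH:5]=[CH2:7]`. Its four carbons run C4, C9, C5, C7; C4 carries the chlorine, and C7 is a plain methylene end. The alkyne is `N#C[C:3]#[CH:1]`. Here C3 carries the cyano group and C1 carries only a hydrogen. Each diene terminus must bond to one alkyne carbon, and there are two ways to pair them.

On the meta path, C7-C3 forms and C4-C1 forms, which gives `N#C[C:3]1=[CH:1][C@@H:4](Cl)[CH:9]=[CH:5][CH2:7]1`. On the ortho path, C7-C1 forms and C4-C3 forms, which gives `N#C[C:3]1=[CH:1][CH2:7][CH:5]=[CH:9][C@@H:4]1Cl`; the chlorine-bearing carbon and the cyano-bearing carbon are then neighbours in the ring. The rest of the change is shared by the two paths. C5-C9 rises to a double bond. C7-C5 drops to a single bond, and C9-C4 drops to a single bond. The alkyne's triple bond ends as a double bond in the product. In either orientation the reacting atoms make a ring of six atoms at the transition state.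

What would one say from the structures alone? A forecaster reasoned that the chlorine should act as a weak donor through its lone pairs. It reasoned that this would put the largest share of the diene's filled frontier orbital on C7. The forecaster thought that the cyano group would put the largest share of the alkyne's empty frontier orbital on C1. The pairing of C7 with C1 should then give the best overlap, and the forecaster expected that the ortho path would have the lower barrier. The forecaster judged that the other pairing would join large shares with small ones at both ends.

Before any energy, the convention: energies are given in electronic energy at ωB97M-V/def2-TZVP//B3LYP-D3(BJ)/def2-SVP in the gas phase, unless something else is named, and a barrier is counted from the separated molecules. On the barriers, the blind forecast that the ortho path would have the lower barrier does not hold: the barrier in electronic energy above the separated molecules at ωB97M-V/def2-TZVP//B3LYP-D3(BJ)/def2-SVP in the gas phase on the meta path, 26.3 kcal/mol, and that on the ortho path, 26.0 kcal/mol, are about the same. Side by side, the barrier in electronic energy above the separated molecules at ωB97M-V/def2-TZVP//B3LYP-D3(BJ)/def2-SVP in the gas phase of the ortho path and that of the meta path lie 0.3 kcal/mol apart, which counts as about the same. As to a ranking, the ortho path and the meta path lie too close to name a winner.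

Now look inside the two transition states. For what follows, bond orders are Wiberg bond orders in the IAO basis and charges are IAO charges, at B3LYP-D3(BJ)/def2-SVP. In position along the way, the transition state is early in both paths. On the meta path, C7-C3 has covered 22% of the way to its product bond order at the meta transition state, and C4-C1 has covered 35% of the way to its product bond order. Turning to the ortho path, C7-C1 has covered 41% of the way to its product bond order at the ortho transition state, and C4-C3 has covered 19% of the way to its product bond order. The calculation states it plainly: C7-C1 is further along than C4-C3 at the ortho transition state.

What about the charges on the diene termini? There, the two paths are about the same in the charge on C7 and the charge on C4, all at the transition state. The alkyne carbons on the meta path appear as C3 with a charge of -0.08 e at the meta transition state and C1 with a charge of -0.14 e. On the ortho path they appear as C1 with a charge of -0.14 e at the ortho transition state and C3 with a charge of -0.08 e.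

How do the product sides compare? For the energy of the whole reaction, the reaction energy in electronic energy between the separate, relaxed molecules of the two sides at ωB97M-V/def2-TZVP//B3LYP-D3(BJ)/def2-SVP in the gas phase on the meta path, -66.9 kcal/mol, and that on the ortho path, -66.4 kcal/mol, are about the same.

One further check is the level at which the geometries themselves were optimised, where the barrier in electronic energy above the separated molecules at B3LYP-D3(BJ)/def2-SVP in the gas phase on the meta path, 19.9 kcal/mol, is higher than that on the ortho path, 18.7 kcal/mol.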